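The question: in the step `n1oc(C(NC[C@@H]2C[N:9](CCC(C)(C)C)CC2)=O)cc1C(C)C.c1c(F)ccc([CH2:7][Br:1])c1>>CC(C)c1cc(C(=O)NC[C@H]2CC[N@@+:9](CCC(C)(C)C)([CH2:7]c3ccc(F)cc3)C2)on1.[Br-:1]`, which bonds change, what does the transition state look like, and what is the barrier?

N9 is a ring nitrogen of the substrate. It bears no hydrogen, and its three bonds go to two ring carbons and to a chain of two methylene groups capped by a tert-butyl group. The saturated ring of the substrate is five-membered. One ring carbon carries a methylene group joined to the amide nitrogen, and the amide carbonyl stands on an isoxazole ring that bears an isopropyl group. One ring methylene group lies between that substituted ring carbon and N9. C7 is a methylene carbon of the fluorobenzyl bromide: it holds two hydrogens, Br1 and a benzene ring, and that ring has fluorine para to C7.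

Two bonds are at stake: N9-C7 forms and C7-Br1 breaks. In the product N9 bears four carbons and a formal positive charge, and Br1 is bromide. The change drawn is an SN2 attack on an alkyl halide by a tertiary amine.

How long are these two bonds at the transition state? Two lengths serve as references: a C7-Br1 distance of 1.96 Å at the reactant end of the path, and an N9-C7 distance of 1.53 Å at the path's end. The saddle point shows N9-C7 of length 2.00 Å and C7-Br1 at 2.57 Å in the transition structure. What angle do N9 and Br1 make at C7? The same structure has an angle N9-C7-Br1 of 159° at the saddle.

GFN2-xTB supplied the Wiberg bond orders and the charges. How far has each bond changed? The optimised saddle point carries an N9-C7 bond order of 0.36 in the transition state and a C7-Br1 bond order of 0.45. Which partner gives electrons to the other? The substrate has given up charge at the transition state, and the fluorobenzyl bromide has taken up charge at the saddle point.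

Now the energy. The source of the energies and structures is a neural network potential named OrbMol v2. The measure is gas-phase electronic energy, from the complex of the two partners, except where stated. How large is the barrier? The calculation arrives at a barrier that comes to 24.4 kcal/mol. The path began from one initial conformer. The potential stands in for ωB97M-V/def2-TZVPD.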